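In `c1ccc([C:5]#[N+:3][S-:4])cc1.CC(C)O[CH:9]=[CH2:1]>>CC(C)O[C@H:9]1[S:4][N:3]=[C:5](c2ccccc2)[CH2:1]1`, C5 carries a phenyl ring and is triply bonded to N3, which bears S4. C9 carries an isopropoxy group through its oxygen, and C1, at the other end of the double bond, carries only hydrogens. Partner A is `[S-:4][N+:3]#[C:5]c1ccccc1`, which bears N3, S4 and C5, and partner B is `[CH2:1]=[CH:9]OC(C)C`, which bears C1 and C9. As drawn, from left to right, this step is a 1,3-dipolar cycloaddition of a nitrile sulfide to an alkene. Two bonds have to form, C5-C1 and S4-C9. C1-C9 drops to a single bond, and the triple bond C5-N3 becomes the double bond of the product. The product is a five-membered ring of sulfur, nitrogen and three carbons, with the phenyl ring and the isopropoxy group still in place.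

From these structures the forecaster reasoned that the isopropoxy oxygen on C9 would push electron density onto C1. It reasoned that C1 should then be the nucleophilic end of the alkene and C5 the electrophilic end of the dipole. The first and strongest contact should then run between C1 and C5, and sulfur should close onto C9 more loosely. Because sulfur is large and forms long bonds, the forecaster expected a markedly asynchronous transition state. C5-C1 should be fairly short there and S4-C9 should stay long, and C5-C1 should be further along in bond order. The forecaster thought the energetic dipole should be readily consumed by this alkene, but that bending it and pyramidalizing the alkene carbons would still cost some energy.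

What does the saddle point look like? The optimised structure has 2.22 Å for C5-C1 and 3.00 Å for S4-C9 at the transition state. The forecast of 2.20 Å for C5-C1 proved 0.02 Å too short, which counts as a hit. For the second distance, the forecast of 2.55 Å for S4-C9 proved 0.45 Å too short. For comparison, the path ends with C5-C1 measuring 1.52 Å at the product end of the path and S4-C9 measuring 1.88 Å.

The bond orders are of Wiberg's kind, in the IAO basis and the charges are IAO charges, at B3LYP-D3(BJ)/def2-SVP. How far has each forming bond come? C5-C1 has made 30% of its change in bond order at the transition state, and S4-C9 has made 18% of its change in bond order. Next come a C5-N3 bond order of 2.13 and a C1-C9 bond order of 1.57. Along the path S4-C9 lags behind C5-C1, with a synchronicity of 0.75 at the transition state. The blind forecast that C5-C1 would be further along than S4-C9 at the transition state has the numbers leaning in its favour: they put C5-C1 ahead, though not by enough on every measure for a firm call. Along the path the bonds change in one stage, and the saddle point is early. The saddle point has a single imaginary frequency of 308i cm-1, and of the stretching of the two forming bonds in the imaginary mode, C5-C1 makes up 85%.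

How much charge passes between the partners? Partner B has given up 0.11 e of charge at the transition state, and partner A has taken up 0.11 e of charge at the transition state.

For the energies, unless something else is named, an energy here is an electronic energy at ωB97M-V/def2-TZVP on geometries from B3LYP-D3(BJ)/def2-SVP in the gas phase and a barrier is counted from the separated molecules. How high is the barrier? The calculation gives a 7.8 kcal/mol barrier at ωB97M-V/def2-TZVP//B3LYP-D3(BJ)/def2-SVP in the gas phase, in electronic energy, above the separated molecules. The blind forecast of 12.0 kcal/mol for the barrier in electronic energy above the separated molecules at ωB97M-V/def2-TZVP//B3LYP-D3(BJ)/def2-SVP in the gas phase proved 4.2 kcal/mol too high. What does it cost to bend each partner into shape? The electronic distortion energy of partner B at B3LYP-D3(BJ)/def2-SVP in the gas phase, 5.0 kcal/mol, is smaller than that of partner A, 13.6 kcal/mol. The 13.6 kcal/mol of electronic energy to distort partner A, the 5.0 kcal/mol of electronic energy to distort partner B and the electronic interaction energy of -16.0 kcal/mol between them add up to the barrier of 2.6 kcal/mol in electronic energy above the separated molecules at B3LYP-D3(BJ)/def2-SVP in the gas phase. Where does the step end? It closes with a reaction energy of -50.9 kcal/mol at ωB97M-V/def2-TZVP//B3LYP-D3(BJ)/def2-SVP in the gas phase, in electronic energy, between the separate, relaxed molecules of the two sides.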